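`C[C:2](O[C:5](C)(O)[CH:1](C)[OH:8])=[O:3]`

Take the ring of six atoms in which the bonds change at the saddle point: C1, O8, H8, O3, C2 and C5. What reaction is it? Here it stands as drawn: `C[C:2](O[C:5](C)(O)[CH:1](C)[OH:8])=[O:3]>>C[C:2]1([OH:3])O[C:5]1(C)O.C[CH:1]=[O:8]`. The steps classed with this one are steps that start from one molecule, taken from two public data sets and computed anew; they share one pattern of bonds with it: a carbon-carbon bond forms, a hydrogen-oxygen bond forms, a carbon-carbon bond breaks, a hydrogen-oxygen bond breaks, a carbon-oxygen single bond becomes a double bond and a carbon-oxygen double bond becomes a single bond. The class takes in which changing bonds share an atom and leaves out all else in a structure; in size the members go up to 10 non-hydrogen atoms.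

What do you start from? You start from one molecule, `C[C:2](=[O:3])O[C:5](C)(O)[CH:1](C)[OH:8]`, and it is an ester. C2 is its carbonyl carbon, and it bears a methyl group, the double-bonded O3 and the ester oxygen. That ester oxygen is bonded to C5. What else sits on C5? You find a methyl group, a hydroxyl group and C1. Now look at C1: it bears a methyl group, one hydrogen and O8, and O8 carries H8 as a hydroxyl group. Which bond divides the molecule in two? That is C5-C1, which breaks. What happens at the hydroxyl group on C1? O8-H8 breaks, and C1-O8 rises to a double bond. Now turn to the other end of the molecule, the carbonyl group. There O3-H8 forms, and C2-O3 drops to a single bond. And what new partner does C2 take? It takes C5: C5-C2 forms.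

Two molecules come out. One is acetaldehyde, `C[CH:1]=[O:8]`, with O8 as its carbonyl oxygen on C1. The other is `C[C:2]1([OH:3])O[C:5]1(C)O`. C2 and C5 were already linked through the ester oxygen, so the new C5-C2 bond closes a three-membered ring of C2, C5 and that oxygen, and C2 now bears a hydroxyl group, O3-H8.

Both barriers count from the minimum at the reactant end of the path, at B3LYP-D3(BJ)/def2-SVP, with geometries and harmonic frequencies of that level, as an ideal gas at 298.15 K and 1 atm; in this class one molecule passes through the saddle point. From electronic to Gibbs free energy a barrier adds three changes: zero-point energy, thermal enthalpy, and entropy times minus the temperature. The electronic barrier of this step, 71.6 kcal/mol, becomes 67.8 kcal/mol in free energy: the correction amounts to -3.8 kcal/mol. 162 steps of the class are counted: their median correction is -2.6 kcal/mol, and four of five run from -4.0 kcal/mol to -1.5 kcal/mol; this step's correction lies inside that range. With only the electronic barrier of a further step in hand: take off 2.6 kcal/mol, keep 1.4 kcal/mol as margin; at least four of five counted steps lay inside. Tried on this step: 71.6 kcal/mol with 2.6 kcal/mol taken off comes to 69.0 kcal/mol; the calculation gives 67.8 kcal/mol: 1.2 kcal/mol off, inside the margin.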